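Start with what is drawn. The reactant `[H]/[N:1]=[C:5]1\[O:6][CH2:8][O:7][CH2:4]1` is a five-membered ring holding two oxygens, O6 and O7, with the methylene C8 between them. C5 is the ring carbon that carries the imine nitrogen N1 outside the ring, and it is bonded to O6 on one side and to the methylene C4 on the other. C4 in turn holds O7. The products are the small lactam `[O:6]=[C:5]1[CH2:4][NH:1]1` and formaldehyde, `[CH2:8]=[O:7]`. To get there, N1-C4 forms, C4-O7 breaks and C8-O6 breaks. On paper C5-O6 rises to a double bond, O7-C8 rises to a double bond, and N1-C5 drops to a single bond. The six reacting atoms make up a ring at the transition state.

What would one expect from these structures alone? The forecaster reasoned that a stretching C8-O6 lets O6 push its lone pair toward C5, and that N1 would become a good nucleophile only once the fragmentation has gone some way. It thought that nothing on C4 would support a positive charge there, so O7 should need help from the incoming nitrogen to leave. The forecaster argued that N1 could not reach C4 in a good geometry until the five-membered ring has opened. It therefore expected the carbon-oxygen cleavages to go first, with C4-O7 changing before N1-C4. The forecaster pictured a single saddle with a path in two stages, fragmentation and then closure of the lactam ring. The forecaster judged that bond breaking would dominate and that the product geometry would be reached only after much distortion, so the transition state should be late. For the barrier it expected a large value, reasoning that two carbon-oxygen bonds would be cut with scant assistance and that the ring being built would be costly.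

Now follow the path from the reactant end. Two conventions are needed for this: unless something else is named, an energy here is an electronic energy at B3LYP-D3(BJ)/def2-SVP in the gas phase, and a barrier is counted from the minimum at the reactant end of the path, and the bond orders are of Wiberg's kind, in the IAO basis.

The thing to watch in the middle of the climb is how the two carbon-oxygen bonds stand against the nitrogen-carbon contact. The calculation finds that at 51% of the stretch of the path in which the bonds change the electronic energy at B3LYP-D3(BJ)/def2-SVP in the gas phase is 57.0 kcal/mol above the minimum at the reactant end of the path, with N1-C4 at 2.13 Å (bond order 0.18), C4-O7 at 1.78 Å (0.59), C8-O6 at 2.20 Å (0.34). On the sequence of the two cleavages, along the path C4-O7 lags behind C8-O6, and for the new bond, along the path N1-C4 lags behind C8-O6.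

Where is the top? According to the calculation, the transition state comes at 67% of the stretch of the path in which the bonds change. The climb comes out as a barrier of 63.3 kcal/mol in electronic energy above the minimum at the reactant end of the path at B3LYP-D3(BJ)/def2-SVP in the gas phase. A single-point check on the same geometry gives a barrier of 67.3 kcal/mol in electronic energy above the minimum at the reactant end of the path at ωB97M-V/def2-TZVP//B3LYP-D3(BJ)/def2-SVP in the gas phase.

Beyond the top, look at what remains of the bonds holding the formaldehyde unit and at how N1 stands to C4. The calculation finds that at 75% of the stretch of the path in which the bonds change the electronic energy at B3LYP-D3(BJ)/def2-SVP in the gas phase is 61.7 kcal/mol above the minimum at the reactant end of the path, with N1-C4 at 1.89 Å (bond order 0.60), C4-O7 at 2.10 Å (0.19), C8-O6 at 2.31 Å (0.14).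

That leaves the forecaster's four guesses. On the height: the blind forecast of 54.0 kcal/mol for the barrier in electronic energy above the minimum at the reactant end of the path at B3LYP-D3(BJ)/def2-SVP in the gas phase came out 9.3 kcal/mol too low. On where the top lies: the blind forecast that the transition state would be late holds: judged by how far the bond changes have come, the transition state is late. On the sequence at C4: the forecast that C4-O7 would change before N1-C4 along the path has the numbers leaning in its favour: they put C4-O7 ahead, though not by enough on every measure for a firm call. On the form of the path: the forecast that the path would run in two stages does not hold: along the path the bonds change in one stage.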